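`C[C:10]1=[CH:1][C@H:2]2[C:11](=O)[O:8][C@@H:4]1[CH:7]=[C:5]2C(F)(F)F>>C[c:10]1[cH:1][cH:2][c:5](C(F)(F)F)[cH:7][cH:4]1.O=[C:11]=[O:8]`

`C[C:10]1=[CH:1][C@H:2]2[C:11](=O)[O:8][C@@H:4]1[CH:7]=[C:5]2c1ccccn1>>C[c:10]1[cH:1][cH:2][c:5](-c2ccccn2)[cH:7][cH:4]1.O=[C:11]=[O:8]`

The two reactions shown share their class: either one, taken from left to right as drawn, is a retro-Diels-Alder loss of carbon dioxide from the bicyclic adduct of a 2-pyrone and an alkyne.

Same in the trifluoromethyl member and the 2-pyridyl member: the bicyclic frame, the methyl group on C10, and the bonds that change, told once here for both. On the left of each stands a single molecule, a six-membered carbon ring spanned by a lactone bridge. C2 and C4 are the bridgeheads: C2 carries the carbonyl carbon C11, C4 carries the bridge oxygen O8, and C11 and O8 are bonded to each other. C1-C10 and C5-C7 are drawn double. On the right of each stand two molecules: carbon dioxide, made of C11, O8 and the carbonyl oxygen, and a benzene ring made of C10, C1, C2, C5, C7 and C4. Gone on the right are C2-C11 and C4-O8, the two bonds that break. No pair of atoms unbonded on the left is bonded on the right. O8-C11 rises to a double bond, and C2-C1, C2-C5, C10-C4 and C4-C7 gain double-bond character. C1-C10 and C5-C7, double on the left, are benzene ring bonds on the right.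

The one change: the trifluoromethyl member has a trifluoromethyl group on C5, and the 2-pyridyl member has a 2-pyridyl group there. On the left, C5 is one end of the C5-C7 double bond and is bonded to the bridgehead C2, so the group sits on an atom whose bonds change, next to C2, which holds one of the breaking bonds. On the right, the group sits on C5 as a benzene ring carbon, across the ring from C10.

Which member has the lower, that is the more negative, reaction energy is said only for differences above 1.0 kcal/mol; the structures of reactants and products were optimised once, at B3LYP-D3(BJ)/def2-SVP, and both levels use them; a reaction energy is, for both members, the difference between the separate, relaxed molecules of the two sides, left-hand side subtracted from right-hand side; the reaction energies compared are electronic ones, for the gas phase.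

Taken at M06-2X/def2-TZVP, the reaction energy is -46.1 kcal/mol in the trifluoromethyl member's case and -43.5 kcal/mol in the 2-pyridyl member's: a difference of 2.6 kcal/mol, and the trifluoromethyl member lies lower.

The reaction energies at ωB97M-V/def2-TZVP are -43.6 kcal/mol (the trifluoromethyl member) and -41.0 kcal/mol (the 2-pyridyl member), so that the trifluoromethyl member lies 2.6 kcal/mol lower.

The difference, the 2-pyridyl member's reaction energy less the trifluoromethyl member's, is itself a reaction energy: that of a formal exchange, the 2-pyridyl member's reaction run forwards and the trifluoromethyl member's run backwards.

The step from M06-2X/def2-TZVP to ωB97M-V/def2-TZVP changes the reaction energy of the trifluoromethyl member by +2.5 kcal/mol and that of the 2-pyridyl member by +2.5 kcal/mol; the difference is +2.6 kcal/mol both times: unchanged to the tenth.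

From 245 reactions of this class 326 pairs were formed and counted: by size, reaction energies shift by 2.7 kcal/mol in the median and differences change by 0.2 kcal/mol; eight in ten differences change by no more than 0.3 kcal/mol; a lower member can be named at M06-2X/def2-TZVP in 242 pairs: at ωB97M-V/def2-TZVP the same member is lower in 228, the other in none, and the call is too close in 14; that count includes this pair.

If the pair is a new one of this class, the difference at M06-2X/def2-TZVP is kept as the estimate at ωB97M-V/def2-TZVP, with 0.3 kcal/mol either way covering eight cases out of ten; the ranking is kept in 228 of 242 ranked pairs; one reaction energy alone shifts by 2.7 kcal/mol in the median, at least double the 0.2 kcal/mol of a difference; agreement between the two settings is counted; the accuracy of either level is a separate matter.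

The rule holds exactly here: the difference is the same to the tenth at both settings; and the trifluoromethyl member keeps the lower reaction energy from M06-2X/def2-TZVP to ωB97M-V/def2-TZVP.

How often such an estimate holds was counted on some computed cases of the class; for further cases it may hold less often.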